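`O=[N+]([O-])/[CH:2]=[CH:9]/[CH:4]=[CH2:7].O=[N+]([O-])[C:6]#[C:5]C(F)(F)F>>O=[N+]([O-])[C@@H:2]1[CH:9]=[CH:4][CH2:7][C:5](C(F)(F)F)=[C:6]1[N+](=O)[O-]`

`C/[CH:2]=[CH:9]/[CH:4]=[CH2:7].O=[N+]([O-])[C:6]#[C:5]C(F)(F)F>>C[C@H:2]1[CH:9]=[CH:4][CH2:7][C:5](C(F)(F)F)=[C:6]1[N+](=O)[O-]`

As drawn, from left to right, either reaction is a Diels-Alder reaction with an alkyne as the dienophile.

The nitro member and the methyl member differ in one group: the substituent on C2 of the diene is a nitro group in the nitro member and a methyl group in the methyl member. Everything else in the two drawings is the same. The diene is an open chain of four carbon atoms, C2, C9, C4 and C7, with double bonds at C9-C2 and C7-C4. C7 is an unsubstituted methylene end, and C2 carries one hydrogen beside the changed group. The partner in both reactions is an alkyne with the triple bond C5-C6; C5 bears a trifluoromethyl group and C6 a nitro group. Two bonds form, C7-C5 and C2-C6, and no bond breaks as drawn. C5-C6 becomes a double bond, C9-C2 and C7-C4 each drop to a single bond, and C4-C9 rises to a double bond. The changed group sits directly on a reacting atom: C2 gains the new bond to C6. Each product is a cyclohexadiene, a six-membered carbon ring running through C2, C9, C4, C7, C5 and C6, with its double bonds at C4-C9 and C5-C6. C7 is a ring methylene in both products. C2 is a stereocentre that bears a hydrogen and the changed group, so the product of the nitro member holds nitro groups on the neighbouring ring atoms C2 and C6.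

Electronic energy and the gas phase apply to every barrier here; the two barriers have the same kind of zero: the separated molecules; no structure is optimised anew for either level: the geometries are those of B3LYP-D3(BJ)/def2-SVP; two barriers that lie 1.0 kcal/mol or less apart count as too close to call. At M06-2X/def2-TZVP the calculation gives 13.6 kcal/mol for the nitro member and 5.5 kcal/mol for the methyl member, a gap of 8.1 kcal/mol with the methyl member as the lower. For the nitro member the barrier at ωB97M-V/def2-TZVP is 13.8 kcal/mol, for the methyl member it is 6.7 kcal/mol; between the two lies a gap of 7.1 kcal/mol, the methyl member being the lower. Going from M06-2X/def2-TZVP to ωB97M-V/def2-TZVP, the barrier of the nitro member moves by +0.2 kcal/mol, that of the methyl member by +1.2 kcal/mol; with its sign, as the methyl member's barrier less the nitro member's, the gap reads -8.1 kcal/mol and then -7.1 kcal/mol: a move of 1.0 kcal/mol. For the 248 pairs counted in this class, which 278 reactions make up, barriers move by 0.4 kcal/mol in the median, gaps by 0.2 kcal/mol, each taken without its sign; in eight of ten pairs the gap moves by 0.4 kcal/mol at most; 150 of the pairs have a gap that is called at M06-2X/def2-TZVP: at ωB97M-V/def2-TZVP the order is kept in 142 of these, turned round in none and too close to call in 8; this pair is one of those counted. As for a further pair of this class, take the gap at M06-2X/def2-TZVP as the estimate of the gap at ωB97M-V/def2-TZVP, usually to within 0.4 kcal/mol; a barrier by itself moves by 0.4 kcal/mol in the median, at least twice as far as a gap (0.2 kcal/mol); what is counted is what the change of level does to a pair's gap, not the error of either level. The gap of this pair moves by 1.0 kcal/mol, which lies beyond the 0.4 kcal/mol that covers eight cases of ten; the pair's order holds: the methyl member has the lower barrier at M06-2X/def2-TZVP and at ωB97M-V/def2-TZVP.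

How often such an estimate holds was counted on some computed cases of the class; for further cases it may hold less often.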